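I look at the drawn structures before anything else. The imine is `C[C:7](C)=[N:6][CH2:3]C`. C7 carries two methyl groups and is double-bonded to N6. N6 carries an ethyl group through the methylene carbon C3. The partner is `O[CH:4]=[O:9]`. Here C4 bears one hydrogen, a hydroxyl group and the carbonyl oxygen O9. The product is one molecule, `C[C:7](C)([N:6]1[O:9][CH:4]1O)[CH2:3]C`.

Now I set the two drawings side by side and list the bonds. C3-N6 breaks. C7-C3 forms, so the ethyl group sits on carbon in the product. C4-N6 forms. N6-O9 forms. N6, O9 and C4 make a three-membered ring in the product. C7-N6 drops to a single bond. C4-O9 drops to a single bond. That gives four bonds made or broken, and N6 takes part in three of them.

What would one expect from the drawings alone? The forecaster reasoned that a saturated alkyl carbon should be a poor migrating group, having no lone pair or pi system to support a bridged arrangement. It reasoned that the small ring with its weak bonds should place the product high above the reactants. It expected a very high barrier, since all four changes would have to be organised at once. On the shift of the ethyl group, the forecaster argued that C3 should be detached from N6 to a great extent before C7 could accept it. It thought that C7 would still be largely double-bonded to N6 at that point. It therefore expected C3-N6 to be stretched and C7-C3 to be the longer of the two, with C3-N6 further along in its change of bond order.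

I turn to the saddle point and ask about distances. The calculation gives lengths of 1.86 Å for C7-C3 and 1.56 Å for C4-N6 and 2.18 Å for N6-O9 and 1.92 Å for C3-N6 at the transition state. On the breaking bond of the ethyl shift: the forecast of 2.10 Å for C3-N6 is 0.18 Å longer than the calculated value. On the forming bond of the ethyl shift: the forecast of 2.25 Å for C7-C3 is 0.39 Å longer than the calculated value. The guess that C7-C3 would be the longer of the two does not hold.

Lengths of unlike bonds are hard to weigh against each other. I want bond orders. A word on what they mean here: the bond orders are of Wiberg's kind, in the IAO basis and the charges are IAO charges, at B3LYP-D3(BJ)/def2-SVP on the data set's geometries. For the shift itself, C3-N6 has made 63% of its change in bond order at the transition state, and C7-C3 has made 52% of its change in bond order. On these two bonds: the blind forecast that C3-N6 would be further along than C7-C3 at the transition state has the numbers leaning in its favour: they put C3-N6 ahead, though not by enough on every measure for a firm call.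

Next I ask about the ring. It needs two new bonds to N6. On the carbon side, C4-N6 has made 81% of its change in bond order at the transition state. On the oxygen side, N6-O9 has made 29% of its change in bond order. The comparison within the ring is clear: at the transition state, N6-O9 is less advanced than C4-N6. I check it against the bond orders themselves: the bond order of N6-O9 at the transition state, 0.27, is smaller than that of C4-N6, 0.77. Where does the oxygen stand in charge? The calculation puts -0.61 e on O9 at the transition state, next to 0.39 e on C4. The two former double bonds appear as C7-N6 with a bond order of 1.30 and C4-O9 with a bond order of 1.31. C7-N6 keeps less double-bond character than the forecaster expected.

How does the whole picture sit between the two sides? On average the four forming and breaking bonds stand at 56% of their change in bond order, and the transition state is central. The evenness of the four changes is expressed by a synchronicity of 0.81 at the transition state.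

Only now do I ask about energy. The convention comes in here: what follows is electronic energy at B3LYP-D3/TZVP in the gas phase wherever nothing else is named, with each barrier counted from the separate reactants, each as the data set optimised it on its own. The energies are the RGD1 data set's own, at B3LYP-D3/TZVP; the set assigned the saddle point to this reaction with a trained classifier and reports no path followed from it at a DFT level; bond orders and charges are ours, at B3LYP-D3(BJ)/def2-SVP on the data set's geometries. The calculation gives a barrier in electronic energy at B3LYP-D3/TZVP in the gas phase (above the separate reactants, each as the data set optimised it on its own) that comes to 77.7 kcal/mol. On the height of the barrier: the blind forecast of 65.0 kcal/mol for the barrier in electronic energy at B3LYP-D3/TZVP in the gas phase (above the separate reactants, each as the data set optimised it on its own) lies 12.7 kcal/mol under the calculated value. For the two sides, the calculation gives a reaction energy of 44.9 kcal/mol in electronic energy at B3LYP-D3/TZVP in the gas phase (between the molecules of the two sides, each as the data set optimised it on its own). For the way back, the calculation gives a reverse barrier of 32.9 kcal/mol in electronic energy at B3LYP-D3/TZVP in the gas phase (above the product as the data set optimised it on its own).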